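Question: how high is the barrier of the step below, and on what does that number depend?

In `CC[C:5](/[CH:1]=[CH:7]\C)=[O:9].C[CH:8]=[CH2:4]>>CC[C:5]1=[CH:1][C@H:7](C)[CH2:4][C@@H:8](C)[O:9]1`, C5 carries an ethyl group and the carbonyl oxygen O9, and it is bonded to C1, which is double-bonded to C7. C7 bears a methyl group. In the other molecule, C8 bears a methyl group and C4 is the methylene end. As drawn, from left to right, this step is a hetero-Diels-Alder reaction of a heterodiene with an alkene. C7-C4 forms, O9-C8 forms, and a ring of six atoms closes. C1-C5 rises to a double bond. C7-C1 drops to a single bond, C5-O9 drops to a single bond, and C4-C8 drops to a single bond.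

The forecaster reasoned that an ordinary enone and a plain alkyl-substituted alkene lacked strong electronic activation. The barrier was expected to reflect this. The forecaster argued that two pi bonds would turn into two single bonds, one of them a strong carbon-oxygen bond. It expected a clearly downhill step. The forecaster thought the sacrificed carbonyl pi bond strong enough to trim the gain.

One convention comes first: unless the sentence names something else, read every energy as electronic energy at ωB97M-V/def2-TZVP on geometries from B3LYP-D3(BJ)/def2-SVP in the gas phase and every barrier as measured from the separated molecules. The path computed for this step runs through the endo saddle point. The calculation gives a 27.6 kcal/mol barrier at ωB97M-V/def2-TZVP//B3LYP-D3(BJ)/def2-SVP in the gas phase, in electronic energy, above the separated molecules. The blind forecast of 28.0 kcal/mol for the barrier in electronic energy above the separated molecules at ωB97M-V/def2-TZVP//B3LYP-D3(BJ)/def2-SVP in the gas phase lies 0.4 kcal/mol over the calculated value and counts as a hit.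

Where does the count start? The same saddle point also carries a 32.0 kcal/mol barrier at ωB97M-V/def2-TZVP//B3LYP-D3(BJ)/def2-SVP in the gas phase, in electronic energy, above the complex of the two partners. Counted from the complex of the two partners the barrier in electronic energy at B3LYP-D3(BJ)/def2-SVP in the gas phase is 5.8 kcal/mol higher than counted from the separated molecules. One caution: in a basis of this size each partner borrows the other's basis functions once the two are close, which lowers the complex and the transition state by a few kcal/mol against the separated molecules (basis-set superposition).

The next question is the level of theory. With the saddle point and the minima on both sides kept as optimised at B3LYP-D3(BJ)/def2-SVP, the barrier in electronic energy above the separated molecules in the gas phase comes to 21.7 kcal/mol at B3LYP-D3(BJ)/def2-SVP, 20.6 kcal/mol at B3LYP-D3(BJ)/6-31G(d), 25.9 kcal/mol at M06-2X/6-311+G(d,p), 27.4 kcal/mol at M06-2X/def2-TZVP and 27.6 kcal/mol at ωB97M-V/def2-TZVP. Read as a shift, set against B3LYP-D3(BJ)/def2-SVP, M06-2X/6-311+G(d,p)//B3LYP-D3(BJ)/def2-SVP raises the barrier, counted from the separated molecules, by 4.2 kcal/mol; both barriers are in electronic energy in the gas phase. In the same way, set against B3LYP-D3(BJ)/def2-SVP, M06-2X/def2-TZVP//B3LYP-D3(BJ)/def2-SVP raises the barrier, counted from the separated molecules, by 5.7 kcal/mol; both barriers are in electronic energy in the gas phase.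

Solvent comes last. Going from the gas phase to a conductor-like polarizable continuum model of acetonitrile at B3LYP-D3(BJ)/def2-SVP, in electronic energy, raises the barrier, counted from the separated molecules, by 1.4 kcal/mol. Likewise, going from the gas phase to the SMD (solvation model based on density) continuum model of acetonitrile at B3LYP-D3(BJ)/def2-SVP, in electronic energy, raises the barrier, counted from the separated molecules, by 1.4 kcal/mol. For the other solvent, going from the gas phase to a conductor-like polarizable continuum model of toluene at B3LYP-D3(BJ)/def2-SVP, in electronic energy, moves the barrier, counted from the separated molecules, by 0.8 kcal/mol: the two values count as about the same. In the last pairing, going from the gas phase to the SMD (solvation model based on density) continuum model of toluene at B3LYP-D3(BJ)/def2-SVP, in electronic energy, raises the barrier, counted from the separated molecules, by 1.2 kcal/mol.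

Where does the step lead? The path ends with a -27.0 kcal/mol reaction energy at ωB97M-V/def2-TZVP//B3LYP-D3(BJ)/def2-SVP in the gas phase, in electronic energy, between the minima at the two ends of the path. The geometry's own functional gives a -24.7 kcal/mol reaction energy at B3LYP-D3(BJ)/def2-SVP in the gas phase, in electronic energy, between the minima at the two ends of the path. The step also has a -31.4 kcal/mol reaction energy at ωB97M-V/def2-TZVP//B3LYP-D3(BJ)/def2-SVP in the gas phase, in electronic energy, between the separate, relaxed molecules of the two sides. The blind forecast of -20.0 kcal/mol for the reaction energy in electronic energy between the separate, relaxed molecules of the two sides at ωB97M-V/def2-TZVP//B3LYP-D3(BJ)/def2-SVP in the gas phase lies 11.4 kcal/mol over the calculated value.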